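`Br[C:5]#[N+:6][O-:8].O=C(c1ccco1)[CH:4]=[CH2:3]`

What sits on the reacting atoms, before anything is computed? In the nitrile oxide `[O-:8][N+:6]#[C:5]Br` the carbon C5 carries a bromine and is triply bonded to N6, and N6 carries O8, the atom with the negative formal charge. This partner is the same in all five members. In the alkene partner C3 is a bare methylene end, while C4 carries one hydrogen and the carbonyl group.

Which bonds must change? Two new bonds form, C5-C3 and O8-C4. C3-C4 drops to a single bond, and C5-N6 drops from a triple to a double bond. The 2-furyl member runs as `Br[C:5]#[N+:6][O-:8].O=C(c1ccco1)[CH:4]=[CH2:3]>>O=C(c1ccco1)[C@H:4]1[O:8][N:6]=[C:5](Br)[CH2:3]1`. At the transition state the reacting atoms form a ring of five atoms, and the product `O=C(c1ccco1)[C@@H:4]1[CH2:3][C:5](Br)=[N:6][O:8]1` keeps the bromine on C5 and the acyl group on C4, next to O8.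

What, then, differs from member to member? Only the group on the far side of the carbonyl carbon. That carbon is bonded to C4, and the varying group is bonded to that carbon. The varying group therefore touches no reacting atom directly. Drawn side by side, the five partners fall into two sets. In `C=CC(=O)c1ccco1` and `C=CC(=O)C=C`, the 2-furyl and vinyl partners, the carbonyl carbon is joined to a carbon that carries a double bond. In `C=CC(=O)C(C)(C)C`, `C=CC(=O)C1CC1` and `C=CC(=O)C(C)C`, the tert-butyl, cyclopropyl and isopropyl partners, it is joined to a saturated carbon. The cyclopropyl group is a ring of three carbons; the 2-furyl group is a ring of five atoms, one of them oxygen.

Can a group at that distance change the barrier at all, and in which direction? The forecaster reasoned that the group would work through the carbonyl and tune its pull on the alkene, and that this pull would set how low the empty orbital of the alkene lay. The forecaster expected that the vinyl member would have the lowest barrier, with the extended conjugation lowering that orbital. The forecaster expected that tert-butyl and isopropyl would come next as simple alkyl donors, and that tert-butyl would stand just ahead of isopropyl with no conformational price to pay. The forecaster argued that cyclopropyl would donate into the carbonyl more strongly than an ordinary alkyl group, and that its barrier would therefore lie above theirs. The forecaster expected that the 2-furyl ring would donate strongly and leave the alkene the least activated, with the highest barrier of the five.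

What has to be known now is the height of each barrier, and from where it is counted. Barriers are counted from the separated molecules; unless something else is named they are given in electronic energy, in the gas phase, at ωB97M-V/def2-TZVP//B3LYP-D3(BJ)/def2-SVP. For the five barriers, the blind forecast that the barriers would rise in the order the vinyl member, the tert-butyl member, the isopropyl member, the cyclopropyl member and the 2-furyl member stays open: the calculation does not settle it: in rising order of the barrier in electronic energy above the separated molecules at ωB97M-V/def2-TZVP//B3LYP-D3(BJ)/def2-SVP in the gas phase: the isopropyl member, 6.0 kcal/mol, and the cyclopropyl member, 6.5 kcal/mol, and the vinyl member, 6.5 kcal/mol, and the tert-butyl member, 6.6 kcal/mol, and the 2-furyl member, 6.7 kcal/mol, about the same. Across the five, the calculation has a range of 0.7 kcal/mol between the lowest and the highest value of the barrier in electronic energy above the separated molecules at ωB97M-V/def2-TZVP//B3LYP-D3(BJ)/def2-SVP in the gas phase in the series.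

Does any other quantity change from member to member? The reaction energy is the first to ask about. In rising order of the reaction energy in electronic energy between the separate, relaxed molecules of the two sides at ωB97M-V/def2-TZVP//B3LYP-D3(BJ)/def2-SVP in the gas phase: the isopropyl member, -58.1 kcal/mol, and the cyclopropyl member, -57.9 kcal/mol, and the vinyl member, -57.5 kcal/mol, and the tert-butyl member, -57.3 kcal/mol, about the same; the 2-furyl member, -55.9 kcal/mol.

The next measure to bring in is the bond order, and it needs defining: by bond order is meant the Wiberg bond order in the IAO basis, at B3LYP-D3(BJ)/def2-SVP. With that measure in hand, where on the path does the transition state stand? The transition state is early in all five members. What does that mean bond by bond? Take the 2-furyl partner first: C5-C3 stands at 27% of its change in bond order at the transition state of the 2-furyl member, and O8-C4 stands at 16% of its change in bond order. In the isopropyl partner a saturated carbon stands at the carbonyl, and there C5-C3 stands at 26% of its change in bond order at the transition state of the isopropyl member, and O8-C4 stands at 16% of its change in bond order.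

One figure per member can stand for both bonds. The two forming bonds have made 22% of their change in bond order on average at the transition state of the 2-furyl member; the two forming bonds have made 21% of their change in bond order on average at the transition state of the tert-butyl member; the two forming bonds have made 21% of their change in bond order on average at the transition state of the vinyl member. For the remaining two, the two forming bonds have made 21% of their change in bond order on average at the transition state of the cyclopropyl member, and the two forming bonds have made 21% of their change in bond order on average at the transition state of the isopropyl member.

A further check concerns how evenly the two bonds change. The calculation assigns a synchronicity of 0.76 at the transition state of the 2-furyl member, a synchronicity of 0.75 at the transition state of the tert-butyl member and a synchronicity of 0.75 at the transition state of the vinyl member. The remaining two come with a synchronicity of 0.76 at the transition state of the cyclopropyl member and a synchronicity of 0.76 at the transition state of the isopropyl member.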